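`O=[N+]([O-])c1ccc([N:7]=[N+:9]=[N-:3])cc1.N#C/[CH:5]=[CH:4]\C#N`

As drawn, the azide nitrogen N7 carries a benzene ring with a nitro group para to it, while the terminal nitrogen N3 carries no substituent and N9 lies between them. On the other partner, C4 and C5 each bear one cyano group and one hydrogen, and the two cyano groups stand cis across the double bond. The reaction under discussion is `O=[N+]([O-])c1ccc([N:7]=[N+:9]=[N-:3])cc1.N#C/[CH:5]=[CH:4]\C#N>>N#C[C@H:5]1[N:7](c2ccc([N+](=O)[O-])cc2)[N:9]=[N:3][C@H:4]1C#N`. As drawn, from left to right, this step is a 1,3-dipolar cycloaddition of an azide to an alkene. Two bonds form, N7-C5 and N3-C4. C5-C4 drops to a single bond, and N7-N9 drops to a single bond. The product holds a five-membered ring of C5, N7, N9, N3 and C4.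

The forecaster reasoned that the cyano groups would pull electron density from the alkene and make it the acceptor partner. The azide would then react through its occupied orbital, with N7 as the nucleophilic end. The forecaster argued that the nitro group would drain density from N7 and work against this pairing. The pairing should be only moderately favorable, and the barrier should stay in an ordinary range with no sharp drop. The forecaster reasoned that two pi bonds would give way to two sigma bonds and that the azide would shed its cumulene character. Lost conjugation of the cyano groups should be the main cost, and the outcome should be clearly exothermic.

For the numbers that address these questions, unless something else is named, an energy here is an electronic energy at ωB97M-V/def2-TZVP on geometries from B3LYP-D3(BJ)/def2-SVP in the gas phase and a barrier is counted from the separated molecules. The calculation arrives at a barrier that comes to 20.0 kcal/mol above the separated molecules, in electronic energy at ωB97M-V/def2-TZVP//B3LYP-D3(BJ)/def2-SVP in the gas phase. The blind forecast of 16.0 kcal/mol for the barrier in electronic energy above the separated molecules at ωB97M-V/def2-TZVP//B3LYP-D3(BJ)/def2-SVP in the gas phase was 4.0 kcal/mol too low.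

Two zeros are in play here: the separated molecules and the complex that they form. The same saddle point also carries a barrier that comes to 25.0 kcal/mol above the complex of the two partners, in electronic energy at ωB97M-V/def2-TZVP//B3LYP-D3(BJ)/def2-SVP in the gas phase. Counted from the complex of the two partners the barrier in electronic energy at B3LYP-D3(BJ)/def2-SVP in the gas phase is 7.0 kcal/mol higher than counted from the separated molecules. The depth of the complex is no sharp number here: in a double-zeta basis close partners borrow each other's basis functions, and that lowers both the complex and the transition state by a few kcal/mol against the separated molecules.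

A further thing that can be varied is the method applied to the fixed structures. On the geometries optimised at B3LYP-D3(BJ)/def2-SVP, the saddle point's and those of the minima on both sides, the barrier in electronic energy above the separated molecules in the gas phase comes to 15.4 kcal/mol at B3LYP-D3(BJ)/def2-SVP, 17.7 kcal/mol at M06-2X/6-31G(d), 17.4 kcal/mol at PBE0-D3(BJ)/def2-TZVP, 18.7 kcal/mol at ωB97X-D/def2-SVP and 20.0 kcal/mol at ωB97M-V/def2-TZVP. Read as a shift, with B3LYP-D3(BJ)/def2-SVP as the reference, M06-2X/6-31G(d)//B3LYP-D3(BJ)/def2-SVP gives a barrier, counted from the separated molecules, that is 2.3 kcal/mol higher, in electronic energy in the gas phase. In the same reckoning, with B3LYP-D3(BJ)/def2-SVP as the reference, PBE0-D3(BJ)/def2-TZVP//B3LYP-D3(BJ)/def2-SVP gives a barrier, counted from the separated molecules, that is 2.0 kcal/mol higher, in electronic energy in the gas phase. The third shift is of the same kind: with B3LYP-D3(BJ)/def2-SVP as the reference, ωB97X-D/def2-SVP//B3LYP-D3(BJ)/def2-SVP gives a barrier, counted from the separated molecules, that is 3.3 kcal/mol higher, in electronic energy in the gas phase.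

The step ends in the triazoline ring drawn above. The step has a -14.3 kcal/mol reaction energy between the minima at the two ends of the path, in electronic energy at ωB97M-V/def2-TZVP//B3LYP-D3(BJ)/def2-SVP in the gas phase. The calculation adds a -7.4 kcal/mol reaction energy between the minima at the two ends of the path, in electronic energy at B3LYP-D3(BJ)/def2-SVP in the gas phase. It also returns a -19.3 kcal/mol reaction energy between the separate, relaxed molecules of the two sides, in electronic energy at ωB97M-V/def2-TZVP//B3LYP-D3(BJ)/def2-SVP in the gas phase. The blind forecast of -26.0 kcal/mol for the reaction energy in electronic energy between the separate, relaxed molecules of the two sides at ωB97M-V/def2-TZVP//B3LYP-D3(BJ)/def2-SVP in the gas phase was 6.7 kcal/mol too low.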